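What has to break and what has to form in this reaction: `C[n:7]1[n:4][n:5][c:9](-c2ccccc2-c2ccoc2)[n:3]1>>C[N-:7][N+:3]#[C:9]c1ccccc1-c1ccoc1.[N:4]#[N:5]`?

As drawn, from left to right, this step is a loss of dinitrogen from a 2-substituted tetrazole to a nitrile imine.

Two bonds break, C9-N5 and N7-N4, and no new pair of atoms becomes bonded. Let us place them on the reactant. It holds a five-membered ring of four nitrogens and one carbon, and the ring runs N7, N4, N5, C9, N3 and round to N7 again. N7 carries a methyl group. C9 carries a benzene ring, and on the ring carbon next to the point of attachment that benzene ring carries a furan ring, joined through a furan carbon that has no bond to the oxygen. Each of the two breaking bonds joins a member of the departing pair to a ring atom that stays in the organic product: N4 is the partner of N7, and N5 is the partner of C9. N3 is bonded to neither N4 nor N5. Breaking C9-N5 and N7-N4 takes N4 and N5 out of the ring as one molecule, dinitrogen, with N4-N5 drawn as a triple bond. What remains is an open chain of three atoms, C9, N3 and N7, with C9-N3 drawn as a triple bond. The reactant is drawn with no formal charges; in the chain, N3 is drawn positive and N7 negative.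

One level serves throughout, B3LYP-D3(BJ)/def2-SVP, and the energies are electronic; the zero of every barrier is the reactant at its lowest located minimum; no structure was relaxed in a solvent model: each such model acts on the gas-phase geometries as they are. In the gas phase this step's barrier is 41.3 kcal/mol; in a conductor-like polarizable continuum model of acetonitrile it is 44.9 kcal/mol: a change of +3.6 kcal/mol. In the class as counted, 274 steps, the shifts centre on a median of +3.0 kcal/mol, with eight of ten inside +1.0 kcal/mol to +3.6 kcal/mol; this step is one of the counted; it lies at the upper edge of that span. Turning to a further step of this class, add 3.0 kcal/mol to the value in the gas phase, and the result estimates that step's barrier in the conductor-like model of acetonitrile; that estimate has a margin of 2.0 kcal/mol, the farthest that the span runs from its median; the margin takes up the spread of the shift: how near a continuum model comes to a real solvent is another matter; more than half of the median shift is margin here (2.0 kcal/mol of 3.0 kcal/mol): the direction carries to a further step, the size much less so. Taking this step as the case, 41.3 kcal/mol plus 3.0 kcal/mol is 44.3 kcal/mol; the calculation in the conductor-like model of acetonitrile gives 44.9 kcal/mol, and that leaves 0.6 kcal/mol, inside the margin; without the 3.0 kcal/mol of the rule the gap is 3.6 kcal/mol.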